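Question: in `C/[C:9](O)=[C:5](/[OH:6])[CH2:3]C>>[H]/[O+:6]=[C-:5]\[C:9](C)(O)[CH2:3]C`, what becomes of each labelled atom when C3-C9 is made and C3-C5 is broken?

This step is classed by the bonds that change in it: a carbon-carbon bond forms, a carbon-carbon bond breaks, a carbon-oxygen single bond becomes a double bond and a carbon-carbon double bond becomes a single bond; the other members are steps that start from one molecule, taken from a public data set and computed anew, that share this pattern. Membership goes by the changing bonds and by which of them share an atom, not by what else the molecule bears; the largest member has 10 non-hydrogen atoms.

The reactant is an open-chain enediol built around the double bond between C5 and C9. C9 carries a methyl group and a hydroxyl group. C5 carries the hydroxyl group of O6 and an ethyl group, and C3 is the methylene carbon of that ethyl group. The two ends of the double bond thus each bear one hydroxyl group, and the carbon substituents on them are methyl at C9 and ethyl at C5. The product is an isomer of the reactant, and the ethyl group is attached to a different carbon in it: C3 is bonded to C5 on the left of the arrow and to C9 on the right. At the saddle point C3, C5 and C9 form a three-membered ring, and O6 lies outside it. In the product the new bond C3-C9 gives C9 four substituents: methyl, hydroxyl, ethyl and C5. C5 now has only two neighbours, C9 and O6, and carries a formal negative charge. O6 keeps its hydrogen, is doubly bonded to C5 and carries a formal positive charge.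

The two barriers told here count from the minimum at the reactant end of the path; in this class one molecule passes through the saddle point; all at B3LYP-D3(BJ)/def2-SVP, geometries and harmonic frequencies too, as an ideal gas at 298.15 K and 1 atm. A Gibbs free energy of activation adds to the electronic barrier the changes in zero-point energy, thermal enthalpy and, times minus the temperature, entropy. In free energy the barrier of this step reads 77.3 kcal/mol, in electronic energy 79.5 kcal/mol: they differ by the correction, -2.2 kcal/mol. Among 65 steps of this class the correction runs from -2.2 kcal/mol to -0.6 kcal/mol in four cases of five, with -1.3 kcal/mol as its median; the step told here lies at the lower end of that range. On a further step of the class take 1.3 kcal/mol off the electronic barrier and keep a margin of 0.9 kcal/mol: that held in at least four of five counted steps. Here: 79.5 kcal/mol less 1.3 kcal/mol leaves 78.2 kcal/mol, against 77.3 kcal/mol computed: 0.9 kcal/mol apart, inside the margin.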